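I start with what is drawn. The reaction is `C[C:5](C)=[S+:9][O-:7].COc1ccc([C:4]#[CH:8])cc1>>COc1ccc([C:4]2=[CH:8][O:7][S:9][C:5]2(C)C)cc1`. C5 carries two methyl groups. O7 bears the negative formal charge and S9 the positive one. C8 is the terminal alkyne carbon and carries a hydrogen. C4 carries the 4-methoxyphenyl group, with the methoxy group para to the alkyne on the benzene ring. The second reaction swaps that alkyne for `[CH:8]#[C:4]C1OCCO1`, and the partner `CC(C)=[S+][O-]` stays as it is. Now C4 carries the 1,3-dioxolan-2-yl group, a saturated carbon with two ring oxygens on it.

Which atoms react? Two bonds form, C5-C4 and O7-C8. C5-S9 drops to a single bond, and C4-C8 drops from a triple to a double bond. The new ring has five atoms: C4, C5, S9, O7 and C8. So the change sits directly on C4, an atom that gains a bond. I fix that as my starting point.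

What should each group do? The forecaster reasoned that the 1,3-dioxolan-2-yl group would have no conjugation with the triple bond. It reasoned that this group could stabilize no charge at C4, which is probably mistaken, since the two oxygens can stabilize negative charge there inductively. The forecaster argued that the 4-methoxyphenyl group would be conjugated with the triple bond and would push electron density onto C4, probably mistaking the carbon, since such a donor pushes density mainly onto the far one, C8. It thought that partial charge on the alkyne carbons would spread into the aryl ring. It judged that any conjugation lost at C4 would cost less than that gain. The forecaster expected the 4-methoxyphenyl member to have the lower barrier, and it guessed at the size of the gap too.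

What follows is electronic energy at ωB97M-V/def2-TZVP on geometries from B3LYP-D3(BJ)/def2-SVP in the gas phase wherever nothing else is named, with each barrier counted from the complex of the two partners. The blind forecast that the 4-methoxyphenyl member would have the lower barrier does not hold: the barrier in electronic energy above the complex of the two partners at ωB97M-V/def2-TZVP//B3LYP-D3(BJ)/def2-SVP in the gas phase for the 1,3-dioxolan-2-yl member, 28.3 kcal/mol, is lower than that for the 4-methoxyphenyl member, 31.1 kcal/mol. On the size, the blind forecast of 2.0 kcal/mol for the gap by which the 4-methoxyphenyl member would lie below the other, both barriers taken in electronic energy above the complex of the two partners at ωB97M-V/def2-TZVP//B3LYP-D3(BJ)/def2-SVP in the gas phase, came out 4.8 kcal/mol too large. Read from one member to the other, the barrier in electronic energy above the complex of the two partners at ωB97M-V/def2-TZVP//B3LYP-D3(BJ)/def2-SVP in the gas phase of the 1,3-dioxolan-2-yl member lies 2.8 kcal/mol below that of the 4-methoxyphenyl member.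

Now I look at each transition state, one bond at a time. The charges are IAO charges and the bond orders are of Wiberg's kind, in the IAO basis, at B3LYP-D3(BJ)/def2-SVP. The group stands on C4. The bond to ask about is C5-C4. C5-C4 at the transition state of the 1,3-dioxolan-2-yl member, 2.32 Å, is shorter than that bond at the transition state of the 4-methoxyphenyl member, 2.45 Å. I move to the other end of the alkyne, to C8 and the oxygen arriving there. O7-C8 at the transition state of the 4-methoxyphenyl member, 1.92 Å, is shorter than that bond at the transition state of the 1,3-dioxolan-2-yl member, 2.05 Å. How evenly do the two bonds change in the 1,3-dioxolan-2-yl member? At the transition state of the 1,3-dioxolan-2-yl member, O7-C8 and C5-C4 are about equally far along. Where does the saddle point sit on the path? The transition state is early in both members.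

I take the charges next, beginning with C4, the atom that holds the group. The charge on C4 at the transition state of the 4-methoxyphenyl member, -0.11 e, is more positive than that at the transition state of the 1,3-dioxolan-2-yl member, -0.14 e. Then the oxygen on its way to C8. The charge on O7 at the transition state of the 4-methoxyphenyl member, -0.66 e, is more positive than that at the transition state of the 1,3-dioxolan-2-yl member, -0.69 e. That leaves C5 and C8. The two members are about the same in the charge on C5 and the charge on C8, all at the transition state.

Where does the step end? The reaction energy in electronic energy between the minima at the two ends of the path at ωB97M-V/def2-TZVP//B3LYP-D3(BJ)/def2-SVP in the gas phase for the 4-methoxyphenyl member, -38.5 kcal/mol, is higher than that for the 1,3-dioxolan-2-yl member, -44.7 kcal/mol.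

Does the O7-C8 distance at the transition state go along with the barrier?

In this pair the lower barrier in electronic energy above the complex of the two partners at ωB97M-V/def2-TZVP//B3LYP-D3(BJ)/def2-SVP in the gas phase goes with the longer O7-C8 distance at the transition state.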